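The forecaster could see the drawn structures and the list of bonds that change. It could see no energy and no length from the calculation. The reaction as drawn was this: `C(c1cccc(F)c1)Oc1ccc(cc1)[CH:8]=[O:5].C1CC[N:11]([C:6]2=[CH:2]CCCC2)[C@@H]1[C:1](=O)[OH:9]>>C1CC[C@@H]([C:1]([O-:9])=O)/[N+:11]1=[C:6]1/[C@H:2]([C@H:8](c2ccc(cc2)OCc2cc(ccc2)F)[OH:5])CCCC1`.

The change drawn is an addition of a proline enamine to an aldehyde.

Which bonds change? C8-C2 forms, O5-H9 forms and H9-O9 breaks. C6-C2 turns into a single bond, N11-C6 becomes a double bond and O5-C8 becomes a single bond. The product bears a formal positive charge on N11 and a formal negative charge on O9.

What should the transition state look like? The forecaster reasoned that C2 would attack C8 as the acid handed H9 from O9 to O5. It pictured one cyclic transition state with no free alkoxide, which it thought essential in the gas phase. The forecaster argued that the charged product should make the transition state rather late in the gas phase. It thought the para alkoxy group should lower the electrophilicity of the aldehyde. It expected a fairly advanced C8-C2 bond on both grounds.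

Where should the proton stand? The forecaster reasoned that the alkoxide would be far more basic than the carboxylate. It thought a weak contact of the acid hydrogen with the carbonyl oxygen should position the acid. It expected a short O5-H9 distance at the transition state.

What should the barrier cost? The forecaster reasoned that the ordered ring would tighten low-frequency modes. It expected that tightening to add to the electronic barrier in free energy.

Now the calculation. OrbMol v2 (a neural network potential) produced both energies and geometries. As a convention, barriers start from the partners' complex, in gas-phase free energy (298 K and 1 atm, Grimme's treatment of low modes).

How long is the forming C8-C2 bond? The computed geometry shows a C8-C2 separation of 1.96 Å at the transition state. The guess of 1.98 Å for C8-C2 came out 0.02 Å too long. Next comes C8-C2 at 1.57 Å in the path's last minimum.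

Where does H9 stand? The calculation returns H9-O9 of length 0.98 Å at the reactant end of the path. Next come H9-O9 at 1.06 Å in the transition state and O5-H9 at 1.42 Å in the transition structure. The forecast of 1.20 Å for O5-H9 ended up 0.22 Å too short. The proton's new bond then appears as O5-H9 at 0.99 Å in the path's last minimum.

GFN2-xTB supplied the Wiberg bond orders. How far have the bonds changed at the transition state? Around the aldehyde carbon, the computed structure has C8-C2 with a bond order of 0.45 at the transition state and O5-C8 with a bond order of 1.40. Around the enamine carbons, there is C6-C2 with a bond order of 1.30 and N11-C6 with a bond order of 1.39. In the acid group and at its proton, the values are O9-C1 with a bond order of 1.26, H9-O9 with a bond order of 0.62 and O5-H9 with a bond order of 0.21.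

What do the energies say? The step carries a 3.2 kcal/mol reaction energy from one end of the path to the other.

How high is the saddle point? The calculation yields a barrier that comes to 13.6 kcal/mol. The blind guess of 16.0 kcal/mol for the barrier was 2.4 kcal/mol too high. Only one starting conformer and arrangement of the partners was followed. The potential stands in for ωB97M-V with def2-TZVPD. A fit to DFT on like steps lowered the energy of the saddle point by three tenths of a kcal/mol.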